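The reactant of this case links a selenium centre to a cyclopropyl-bearing carbon through one quaternary carbon. In `C[Se@@:1](=[O:7])[C:5](C)(C)[CH2:3]C1CC1`, Se1 bears a methyl group, the doubly bonded oxygen O7 and the carbon C5, and the drawing fixes its configuration. C5 holds two methyl groups alongside Se1 and C3. C3 is a methylene carbon that holds H3, a second hydrogen and a cyclopropyl group. The step as a whole is drawn as `C[Se@@:1](=[O:7])[C:5](C)(C)[CH2:3]C1CC1>>C[Se:1][OH:7].C[C:5](C)=[CH:3]C1CC1`. The step drawn here, read from left to right, is a selenoxide syn elimination.

Reading the two sides against each other, one bond forms and two break: H3-O7 is the new bond, while H3-C3 and C5-Se1 are lost. C3-C5 rises to a double bond, and Se1-O7 drops to a single bond. On the right-hand side, Se1 keeps its methyl group and O7, and O7 now carries the former H3. C5 keeps its two methyl groups, and C3 keeps its cyclopropyl group and its second hydrogen. H3 therefore travels from C3 to O7. The structures leave open what the step costs in energy and how these changes are spaced along the path, and these are the matters to follow from the reactant end.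

Unless something else is named, an energy here is an electronic energy at B3LYP-D3(BJ)/def2-SVP in the gas phase and a barrier is counted from the minimum at the reactant end of the path. The bond orders are of Wiberg's kind, in the IAO basis. The bonds to read on the climb are H3-O7, H3-C3 and C5-Se1. 24% of the way along the stretch of the path in which the bonds change, the electronic energy at B3LYP-D3(BJ)/def2-SVP in the gas phase lies 8.9 kcal/mol above the minimum at the reactant end of the path; H3-O7 measures 1.88 Å (bond order 0.08), H3-C3 measures 1.11 Å (0.86), C5-Se1 measures 2.33 Å (0.66).

Where does the transition state lie? The transition state comes at 59% of the stretch of the path in which the bonds change. How high is it? The calculation gives a 16.8 kcal/mol barrier above the minimum at the reactant end of the path, in electronic energy at B3LYP-D3(BJ)/def2-SVP in the gas phase. Beside it stands a 26.2 kcal/mol barrier above the minimum at the reactant end of the path, in electronic energy at ωB97M-V/def2-TZVP//B3LYP-D3(BJ)/def2-SVP in the gas phase.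

Do H3-C3 and H3-O7 change together or one after the other? Along the path H3-C3 and H3-O7 change together. And how do these two bonds stand against each other at the transition state? At the transition state, H3-C3 and H3-O7 are about equally far along. How far have the bond changes come at that point? Judged by how far the bond changes have come at the transition state, 46% on average (under 40% early, over 60% late), the transition state is central; the per cent of the stretch says where it lies on the way, which is another measure. Along the path the bonds change in one stage. And where on the stretch does the change in C5-Se1 reach its midpoint? C5-Se1 reaches half of its change at 58% of the stretch of the path in which the bonds change.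

The same three bonds, H3-O7, H3-C3 and C5-Se1, are the ones to read on the product side of the transition state. 98% of the way along the stretch of the path in which the bonds change, the electronic energy at B3LYP-D3(BJ)/def2-SVP in the gas phase lies 0.5 kcal/mol above the minimum at the reactant end of the path; H3-O7 measures 0.99 Å (bond order 0.79), H3-C3 measures 1.90 Å (0.07), C5-Se1 measures 2.88 Å (0.07). The path goes on beyond the point at 98% of that stretch: the energy there is still 9.2 kcal/mol above the minimum at the product end of the path. For the whole step the calculation reports a reaction energy that comes to -8.7 kcal/mol between the minima at the two ends of the path, in electronic energy at B3LYP-D3(BJ)/def2-SVP in the gas phase.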